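`[O:4]=[C:3]([C:1]#[CH:7])[NH2:9]`

A: Two bonds carry this step. N9-C1 forms and N9-C3 breaks. The reactant is `[CH:7]#[C:1][C:3]([NH2:9])=[O:4]`, the product `[CH-:7]=[C:1]([NH2:9])[C:3]#[O+:4]`, one molecule on each side.
B: So the amino group leaves the carbonyl carbon C3 and binds the neighbouring alkyne carbon C1. What sits around these atoms?
A: C3 bears O4 and is bonded to C1. C1 is triply bonded to C7, which holds one hydrogen. In the product C7 is drawn with a negative formal charge and O4 with a positive one.
B: N9, C1 and C3 are the reacting atoms, so the saddle point holds a ring of three atoms. How long are the two bonds to nitrogen there?

The saddle point and the energies at B97-D3/def2-mSVP are those of the data set of Grambow, Pattanaik and Green: electronic energies in the gas phase, each side as the set optimised it. The set checked that the motion of the imaginary mode fits the bonds that change and reports no path followed down from the saddle point. Bond orders (Wiberg, IAO basis) and IAO charges are ours, at B3LYP-D3(BJ)/def2-SVP on the set's geometries, as is any energy named at that level.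

A: On these two distances, N9-C1 at the transition state, 1.64 Å, and N9-C3, 1.66 Å, are about the same.
B: For scale, what do they compare with on either side?
A: The optimised structures have N9-C3 measuring 1.37 Å in the reactant and N9-C1 measuring 1.41 Å in the product.
B: How far has each bond come in bond order?
A: On the forming bond, N9-C1 stands at 63% of its change in bond order at the transition state. On the breaking bond, N9-C3 stands at 49% of its change in bond order.
B: And where does that place the saddle point between the two sides?
A: By that count the saddle point is central.
B: Does nitrogen change its charge in the ring?
A: The calculation puts -0.47 e on N9 in the reactant and -0.42 e on N9 at the transition state.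
B: How high is the climb?
A: The step has a barrier above the reactant that comes to 65.9 kcal/mol.
B: How do the two sides compare?
A: The computed result is a reaction energy that comes to 40.0 kcal/mol.
B: And the way back?
A: That leaves a 25.9 kcal/mol reverse barrier above the product.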